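`O=C[c:6]1nc[cH:2][n:8][n:1]1.CC(C)(c1ncco1)[C:3]#[CH:7]`

The bonds to be made are C6-C7 and C2-C3; the bonds to be broken are C6-N1 and N8-C2. They belong to this reaction: `O=C[c:6]1nc[cH:2][n:8][n:1]1.CC(C)(c1ncco1)[C:3]#[CH:7]>>CC(C)(c1ncco1)[c:3]1[cH:2]cn[c:6](C=O)[cH:7]1.[N:8]#[N:1]`.

As drawn, from left to right, this step is a Diels-Alder reaction of a triazine or pyridazine with an alkyne in which dinitrogen leaves in the same kinetic step. From the saddle point the path followed at this level leads down to the aromatic ring and dinitrogen and passes the bicyclic adduct's geometry without stopping at a minimum.

What holds the four ring atoms at stake? The triazine `O=C[c:6]1nc[cH:2][n:8][n:1]1` is a six-membered ring of three nitrogens and three carbons. N1 and N8 are neighbours in it. C6 is bonded to N1 and to the third ring nitrogen, and it bears a formyl group. C2 is bonded to N8 and to an unlabelled ring carbon, and it bears a hydrogen.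

What does the alkyne bring? In `[CH:7]#[C:3]C(C)(C)c1ncco1` the triple bond is C7-C3. C7 is the terminal carbon and bears a hydrogen. C3 bears a quaternary carbon, which carries two methyl groups and an oxazole ring, attached through the ring carbon between the oxazole's nitrogen and oxygen.

What comes out? N1 and N8 depart as dinitrogen, `[N:8]#[N:1]`, and N1-N8 is its triple bond. The other product, `CC(C)([c:3]1[cH:2]cn[c:6](C=O)[cH:7]1)c1ncco1`, holds a new pyridine ring, in which C7-C3 is a ring bond. In that ring C6 stands between the nitrogen and C7, C3 stands between C7 and C2 and bears the quaternary carbon, and C2 and C7 each bear a hydrogen.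

Counted from the separated molecules: electronic energies, gas phase, geometries from B3LYP-D3(BJ)/def2-SVP throughout. -0.8 kcal/mol: by so much this step's barrier moves from M06-2X/def2-TZVP, 20.7 kcal/mol, to ωB97M-V/def2-TZVP, 19.9 kcal/mol. Computed alike, 296 steps of its class show a median move of -0.5 kcal/mol; eight of ten of those steps lie between -1.0 kcal/mol and -0.1 kcal/mol: this step lies inside that span. The class's median move is small, -0.5 kcal/mol, so it is the allowance that counts; the barrier at ωB97M-V/def2-TZVP of a next step computed alike is estimated by its barrier at M06-2X/def2-TZVP with the class's median added, give or take 0.5 kcal/mol: for eight of ten or more of the counted steps the allowance was enough. With no median added, this step's two barriers, 20.7 kcal/mol and 19.9 kcal/mol, are 0.8 kcal/mol apart; the sum with the median, 20.2 kcal/mol, is 0.3 kcal/mol off, within the allowance. None of the 296 steps counted is this step.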